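`[H]/N=[C:2](/[NH2:1])[N:5](C)[C:6](=C)N`

Four atoms, N1, C2, N5 and C6, make up the ring of reacting atoms at the saddle point of the step `[H]/N=[C:2](/[NH2:1])[N:5](C)[C:6](=C)N>>C[N:5]=[C:2]=N.C=[C:6](N)[NH2:1]`. What changes in this step is this: a carbon-nitrogen bond forms, two carbon-nitrogen bonds break and a carbon-nitrogen single bond becomes a double bond; the class of this step holds steps that start from one molecule, taken from a public data set and computed anew, that share one pattern of such changes with it. The class takes in which changing bonds share an atom and leaves out all else in a structure; in size the members go up to 10 non-hydrogen atoms.

The reactant, `[H]/N=[C:2](/[NH2:1])[N:5](C)[C:6](=C)N`, is a single open-chain molecule. Its centre is N5, a nitrogen with three carbon neighbours: a methyl group, C2 and C6. C2 is the carbon of a guanidine unit: besides N5 it bears the amino nitrogen N1, with its two hydrogens, and, by a double bond, an imine nitrogen with one hydrogen. C6 is an alkene carbon: besides N5 it bears a second amino group and, by a double bond, a methylene end. As drawn, N1 and C6 share no bond, and the chain between them runs through C2 and N5, three bonds in all. In this step C6-N1 forms, N5-C6 breaks and C2-N1 breaks, while N5-C2 rises to a double bond. Both bonds that break are drawn as single bonds. Two molecules result: `C[N:5]=[C:2]=N`, a carbodiimide in which C2 stands between two double bonds to nitrogen and N5 has the methyl group as its one substituent, and `C=[C:6](N)[NH2:1]`, in which C6 carries two amino groups beside its methylene end.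

In this class one molecule passes through the saddle point; its barriers here are measured from the minimum at the reactant end of the path, at B3LYP-D3(BJ)/def2-SVP, on that level's own geometries and harmonic frequencies, the gas ideal at 1 atm, 298.15 K. The Gibbs free energy of activation is the electronic barrier plus the changes in zero-point energy and thermal enthalpy, plus the entropy term, which is minus the temperature times the change in entropy. This step's barrier goes from 65.3 kcal/mol in electronic energy to 63.5 kcal/mol in free energy: by -1.8 kcal/mol. The class is counted over 156 steps: their median correction is -1.9 kcal/mol, and four in five of them fall between -3.6 kcal/mol and -0.6 kcal/mol; the step told here lies inside that range. For a further step of the class: its electronic barrier less 1.9 kcal/mol, margin 1.7 kcal/mol: enough in at least four of five counted steps. Applied here the rule yields 63.4 kcal/mol, the calculation 63.5 kcal/mol; that leaves 0.1 kcal/mol, which is inside the margin.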